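`CCC(=O)/[CH:1]=[CH:9]/[CH2:3][B:7](OC)OC`

B7-C1 has to be made and B7-C3 has to be broken in the reaction `CCC(=O)/[CH:1]=[CH:9]/[CH2:3][B:7](OC)OC>>CCC(=O)[C@H:1]([CH:9]=[CH2:3])[B:7](OC)OC`. As drawn, from left to right, this step is a 1,3-borotropic shift of an allylboron compound. The reactant is a single open-chain molecule, and its reacting atoms are a chain of three carbons, C1, C9 and C3, with a boron atom, B7, bonded to C3. C1 and C9 are joined by a double bond, drawn trans, and each of these two carbons bears one hydrogen. C1 also bears the carbonyl carbon of a propanoyl group, whose ethyl group stands on the carbonyl carbon. C9 is bonded to C3, a methylene carbon. B7 bears two methoxy groups, each joined to boron through oxygen, and C3 is its third neighbour.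

One bond forms and one breaks. B7-C1 forms between boron and the carbon that bears the propanoyl group. B7-C3 breaks at the methylene carbon. Within the carbon chain, C3-C9 rises to a double bond and C9-C1 drops to a single bond. Both methoxy groups remain on boron, the propanoyl group remains on C1, and B7 has three neighbours on each side of the arrow. In the transition state of this step, the carbonyl of the propanoyl group is s-cis to the reacting C9-C1 double bond. New in the product is the boron-carbon bond at C1, which now bears hydrogen, the propanoyl group, B7 and C9, and is a stereocentre drawn with one configuration; C3 is now the methylene end of a vinyl group. B3LYP-D3(BJ)/def2-SVP for energies, geometries and harmonic frequencies alike, an ideal gas at 298.15 K and 1 atm; in this class one molecule passes through the saddle point, and barriers count from the reactant at its lowest located minimum. Added here are the changes in zero-point energy and thermal enthalpy and the entropy term, which is minus the temperature times the change in entropy. In electronic energy 37.4 kcal/mol, in free energy 39.3 kcal/mol: this reaction's correction comes to +1.9 kcal/mol. One molecule keeps its translation and nearly all its rotation: the entropy term alone comes to +3.1 kcal/mol. Over 131 counted reactions of the class: a median of +2.8 kcal/mol, +1.4 kcal/mol to +4.1 kcal/mol for four in five; here it lies inside that range. Among these reactions a correction of +2.8 kcal/mol brought the electronic barrier to the one in free energy, within a margin of 1.4 kcal/mol, in at least four cases in five. Here: 37.4 kcal/mol plus 2.8 kcal/mol makes 40.2 kcal/mol, against 39.3 kcal/mol computed: 0.9 kcal/mol apart, inside the margin.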